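`C[CH3:6].[H]/N=[C:1](/C)[NH2:8]`

Look at a ring of four atoms, C1, C6, H6 and N8: these are the reacting atoms at the saddle point of `C[CH3:6].[H]/N=[C:1](/C)[NH2:8]>>[H]/N=[C:1](/C)[CH2:6]C.[NH3:8]`. What do you see when you compare the two sides as drawn? On the left, C6 is a carbon of `C[CH3:6]`, and it carries H6. C1 is the carbon of `[H]/N=[C:1](/C)[NH2:8]` that is bonded to a methyl group, to the imine nitrogen and to the amino nitrogen N8. On the right, C1 carries an ethyl group in place of that amino group, in `[H]/N=[C:1](/C)[CH2:6]C`, and N8 has departed as `[NH3:8]` with the former H6 on it. Which bonds change? C1-C6 forms and N8-H6 forms; C6-H6 breaks and C1-N8 breaks. Two bonds form and two break, all in the same step.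

Two questions stand open for you. How high is this saddle point above the starting molecules? And how far does that number differ from one level to another when the structures stay as they are? The saddle point and the minima on both sides were optimised at B3LYP-D3(BJ)/def2-SVP, and each other level you meet today is a single point on those geometries.

Before any energy, the convention: the level is B3LYP-D3(BJ)/def2-SVP in the gas phase and the energies are given in electronic energy, unless something else is named; a barrier is counted from the separated molecules. Start at the geometry's own level, where the calculation gives a barrier in electronic energy above the separated molecules at B3LYP-D3(BJ)/def2-SVP in the gas phase that comes to 82.9 kcal/mol. And the reaction as a whole? Here you have a 7.5 kcal/mol reaction energy in electronic energy between the separate, relaxed molecules of the two sides at B3LYP-D3(BJ)/def2-SVP in the gas phase.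

Now take those same geometries to the second level. What barrier comes out? You get a barrier in electronic energy above the separated molecules at M06-2X/def2-TZVP//B3LYP-D3(BJ)/def2-SVP in the gas phase that comes to 87.3 kcal/mol. What about the two sides of the reaction? The calculation finds a 4.3 kcal/mol reaction energy in electronic energy between the separate, relaxed molecules of the two sides at M06-2X/def2-TZVP//B3LYP-D3(BJ)/def2-SVP in the gas phase. And the shift against the geometry's own level? Going from B3LYP-D3(BJ)/def2-SVP to M06-2X/def2-TZVP//B3LYP-D3(BJ)/def2-SVP, in electronic energy in the gas phase, raises the barrier, counted from the separated molecules, by 4.4 kcal/mol.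

The third level is again a single point on those geometries. The saddle point comes out with a barrier in electronic energy above the separated molecules at ωB97M-V/def2-TZVP//B3LYP-D3(BJ)/def2-SVP in the gas phase that comes to 87.5 kcal/mol. The two sides are separated by a 3.7 kcal/mol reaction energy in electronic energy between the separate, relaxed molecules of the two sides at ωB97M-V/def2-TZVP//B3LYP-D3(BJ)/def2-SVP in the gas phase. What is the shift this time? Going from B3LYP-D3(BJ)/def2-SVP to ωB97M-V/def2-TZVP//B3LYP-D3(BJ)/def2-SVP, in electronic energy in the gas phase, raises the barrier, counted from the separated molecules, by 4.6 kcal/mol.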